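In `COC(=O)[CH:5]=[N+:1]=[N-:8]` the diazo carbon C5 bears the ester group and one hydrogen, and N1 and N8 run on from it as a chain. In `Fc1cc(F)cc(C[C:2]#[CH:6])c1` the triple bond C2-C6 carries a hydrogen on C6, and C2 bears a methylene group joined to a difluorophenyl ring. The step as drawn is `COC(=O)[CH:5]=[N+:1]=[N-:8].Fc1cc(F)cc(C[C:2]#[CH:6])c1>>COC(=O)[C@H:5]1[N:1]=[N:8][CH:6]=[C:2]1Cc1cc(F)cc(F)c1`. The step drawn here, read from left to right, is a 1,3-dipolar cycloaddition of a diazo compound to an alkyne. C5-C2 and N8-C6 form, so a ring of five atoms closes through C5, N1, N8, C6 and C2. In that ring C5-N1 drops to a single bond, and C2-C6 is drawn as a double bond in the product.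

The forecaster reasoned that the ester group on C5 makes the dipole less nucleophilic. It reasoned that the difluorophenyl group activates the alkyne only weakly. The forecaster judged terminal alkynes to be moderately good partners for a dipole. From this the barrier was expected to be not especially low. The forecaster reasoned that the reaction should be strongly exothermic because a pi bond of the triple bond is converted into two strong sigma bonds.

For what follows, unless the sentence names something else, read every energy as electronic energy at ωB97M-V/def2-TZVP on geometries from B3LYP-D3(BJ)/def2-SVP in the gas phase and every barrier as measured from the separated molecules. The calculation gives an 18.6 kcal/mol barrier in electronic energy above the separated molecules at ωB97M-V/def2-TZVP//B3LYP-D3(BJ)/def2-SVP in the gas phase. As to the height of this climb, the blind forecast of 18.5 kcal/mol for the barrier in electronic energy above the separated molecules at ωB97M-V/def2-TZVP//B3LYP-D3(BJ)/def2-SVP in the gas phase turned out 0.1 kcal/mol too low, which counts as a hit.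

The two partners also form a complex at the reactant end of the path, a starting point of its own. Counted from it, the saddle point shows a 26.8 kcal/mol barrier in electronic energy above the complex of the two partners at ωB97M-V/def2-TZVP//B3LYP-D3(BJ)/def2-SVP in the gas phase. Counted from the complex of the two partners the barrier in electronic energy at B3LYP-D3(BJ)/def2-SVP in the gas phase is 11.3 kcal/mol higher than counted from the separated molecules. Keep basis-set superposition in mind: with a double-zeta basis, partners that sit close use each other's basis functions, so the complex and the saddle point both come out a few kcal/mol too low relative to the separated molecules.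

The next thing to vary is the method applied to the unchanged structures. On the geometries optimised at B3LYP-D3(BJ)/def2-SVP, the saddle point's and those of the minima on both sides, the barrier in electronic energy above the separated molecules in the gas phase comes to 12.9 kcal/mol at B3LYP-D3(BJ)/def2-SVP, 21.0 kcal/mol at M06-2X/def2-TZVP, 18.6 kcal/mol at ωB97X-D/6-311+G(d,p) and 18.6 kcal/mol at ωB97M-V/def2-TZVP. Read as shifts, from B3LYP-D3(BJ)/def2-SVP to M06-2X/def2-TZVP//B3LYP-D3(BJ)/def2-SVP the barrier, counted from the separated molecules, rises by 8.1 kcal/mol; both barriers are in electronic energy in the gas phase. The third method gives a shift of its own: from B3LYP-D3(BJ)/def2-SVP to ωB97X-D/6-311+G(d,p)//B3LYP-D3(BJ)/def2-SVP the barrier, counted from the separated molecules, rises by 5.7 kcal/mol; both barriers are in electronic energy in the gas phase.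

Continuum solvent enters last. For the first solvent, going from the gas phase to a conductor-like polarizable continuum model of acetonitrile at B3LYP-D3(BJ)/def2-SVP, in electronic energy, raises the barrier, counted from the separated molecules, by 2.5 kcal/mol, while going from the gas phase to the SMD (solvation model based on density) continuum model of acetonitrile at B3LYP-D3(BJ)/def2-SVP, in electronic energy, raises the barrier, counted from the separated molecules, by 2.1 kcal/mol. For the second solvent, going from the gas phase to a conductor-like polarizable continuum model of toluene at B3LYP-D3(BJ)/def2-SVP, in electronic energy, raises the barrier, counted from the separated molecules, by 1.4 kcal/mol, while going from the gas phase to the SMD (solvation model based on density) continuum model of toluene at B3LYP-D3(BJ)/def2-SVP, in electronic energy, raises the barrier, counted from the separated molecules, by 1.6 kcal/mol.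

The step ends at the ring of `COC(=O)[C@H]1N=NC=C1Cc1cc(F)cc(F)c1`. The path closes with a -41.0 kcal/mol reaction energy in electronic energy between the minima at the two ends of the path at ωB97M-V/def2-TZVP//B3LYP-D3(BJ)/def2-SVP in the gas phase. The optimisation method records a -37.2 kcal/mol reaction energy in electronic energy between the minima at the two ends of the path at B3LYP-D3(BJ)/def2-SVP in the gas phase. The step also has a -49.3 kcal/mol reaction energy in electronic energy between the separate, relaxed molecules of the two sides at ωB97M-V/def2-TZVP//B3LYP-D3(BJ)/def2-SVP in the gas phase. The blind forecast of -41.0 kcal/mol for the reaction energy in electronic energy between the separate, relaxed molecules of the two sides at ωB97M-V/def2-TZVP//B3LYP-D3(BJ)/def2-SVP in the gas phase turned out 8.3 kcal/mol too high.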